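`CC(=O)[C:4]1=[CH:7][CH2:9][CH:5]=[C:3](C)[CH2:11]1`

C11 carries H11 and stands between C4 and C3. C4 bears the acetyl group. C3 bears the methyl group. C9 carries H9 and stands between C7 and C5, and those two carry one hydrogen each and no group. The ring has six atoms. Here is the step I have to run: `CC(=O)[C:4]1=[CH:7][CH2:9][CH:5]=[C:3](C)[CH2:11]1>>CC(=O)[c:4]1[cH:7][cH:9][cH:5][c:3](C)[cH:11]1.[H][H]`. The step drawn here, read from left to right, is a loss of dihydrogen from a cyclohexa-1,4-diene to an arene. I read off what must change. One bond forms, H9-H11. Two bonds break, H9-C9 and C11-H11. I commit to that list and move on.

I set out what the forecaster thought. The forecaster mistook the two carbon-hydrogen bonds for strong ones, though both are doubly allylic and so relatively weak, and reasoned that they would have to weaken before H9-H11 paid anything back. The forecaster argued that the acetyl group would conjugate with the forming ring system. It reasoned that the methyl group would give mild stabilization. It thought the two groups would lower the barrier slightly. The forecaster expected the acetyl group to polarize C11-H11. It reasoned that H11 would begin to leave earlier than H9. The forecaster expected the transition state to sit roughly midway. It reasoned that the carbon-hydrogen bonds would be well stretched there. It expected the path to run as one continuous stage.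

Now I turn to the calculation. I fix my terms. The level is B3LYP-D3(BJ)/def2-SVP in the gas phase and the energies are given in electronic energy, unless something else is named; a barrier is counted from the minimum at the reactant end of the path. The charges are IAO charges and the bond orders are of Wiberg's kind, in the IAO basis.

My eye goes to H9, C9, C11 and H11. At 2% of the stretch of the path in which the bonds change the electronic energy at B3LYP-D3(BJ)/def2-SVP in the gas phase is 21.1 kcal/mol above the minimum at the reactant end of the path, with H9-H11 at 1.62 Å (bond order 0.04), H9-C9 at 1.16 Å (0.86), C11-H11 at 1.15 Å (0.87).

I move on to the top. Where does the transition state lie? The transition state comes at 36% of the stretch of the path in which the bonds change. The blind forecast that the transition state would be central holds: judged by how far the bond changes have come at the transition state, 49% on average (under 40% early, over 60% late), the transition state is central; the per cent of the stretch says where it lies on the way, which is another measure.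

I check the same four atoms at that saddle point. At 36% of the stretch of the path in which the bonds change the electronic energy at B3LYP-D3(BJ)/def2-SVP in the gas phase is 46.5 kcal/mol above the minimum at the reactant end of the path, with H9-H11 at 1.02 Å (bond order 0.43), H9-C9 at 1.52 Å (0.44), C11-H11 at 1.50 Å (0.46).

Now the two carbon-hydrogen bonds. Do H9-C9 and C11-H11 change together or one after the other? The blind forecast that C11-H11 would change before H9-C9 along the path does not hold: along the path H9-C9 and C11-H11 change together. H9-C9 and C11-H11 are about equally far along at the transition state. As for the shape of the whole path, the blind forecast that the path would run in one stage holds: along the path the bonds change in one stage.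

Now the height of the climb. The calculation gives a 50.4 kcal/mol barrier in electronic energy above the minimum at the reactant end of the path at ωB97M-V/def2-TZVP//B3LYP-D3(BJ)/def2-SVP in the gas phase. Beside it stands a 46.5 kcal/mol barrier in electronic energy above the minimum at the reactant end of the path at B3LYP-D3(BJ)/def2-SVP in the gas phase. The blind forecast of 42.0 kcal/mol for the barrier in electronic energy above the minimum at the reactant end of the path at B3LYP-D3(BJ)/def2-SVP in the gas phase was 4.5 kcal/mol too low.

I go on past the saddle point. Now H9-H11 once more, with H9-C9 and C11-H11 beside it. At 74% of the stretch of the path in which the bonds change the electronic energy at B3LYP-D3(BJ)/def2-SVP in the gas phase is 32.6 kcal/mol above the minimum at the reactant end of the path, with H9-H11 at 0.78 Å (bond order 0.86), H9-C9 at 1.92 Å (0.09), C11-H11 at 1.89 Å (0.10). The point at 74% of that stretch is not the path's end: its energy stands 32.8 kcal/mol above the minimum at the product end of the path. Last comes a reaction energy of -0.2 kcal/mol in electronic energy between the minima at the two ends of the path at B3LYP-D3(BJ)/def2-SVP in the gas phase.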